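The question: which bonds have to be made and broken in `CN(C)C(=O)c1cccc[c:3]1[N+:1]#[C-:4]>>CN(C)C(=O)c1cccc[c:3]1[C:4]#[N:1]`, and what separates the two sides of this step? As drawn, from left to right, this step is a rearrangement of an isocyanide to a nitrile. The C3-C4 bond forms and the C3-N1 bond breaks. These are the only two bonds on the list of changes, and both end at C3, a carbon of the benzene ring, which trades its bond to nitrogen for one to carbon. On the left stands `[C-:4]#[N+:1][c:3]1ccccc1C(=O)N(C)C`, a benzene ring with two groups on adjacent carbons: the isocyano group on C3 and, on the ring carbon next to it, a dimethylamide group attached through its carbonyl carbon, with two methyl groups on the amide nitrogen. In the isocyano group, N1 is the atom attached to the ring and carries a formal positive charge; C4 is the terminal atom and carries a formal negative charge; a triple bond joins the two. On the right stands `CN(C)C(=O)c1cccc[c:3]1[C:4]#[N:1]`, with a cyano group in that same ring position. There C4 is the atom attached to the ring, N1 is the terminal atom, a triple bond joins them, and neither atom carries a formal charge. Each side is one neutral molecule, and the two sides hold the same atoms.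

Geometries, harmonic frequencies and energies are all computed at B3LYP-D3(BJ)/def2-SVP in the gas phase; the two reaction energies told here are taken between the reactant and the product, each at its lowest located minimum, as the product side's energy less the reactant side's; the class is one in which one molecule becomes another; free energies are for ideal gases at 298.15 K, each species at 1 atm. The correction of this step is +0.4 kcal/mol: its reaction energy is -19.1 kcal/mol in electronic energy and -18.7 kcal/mol in free energy. +0.2 kcal/mol is the entropy term by itself: with the count of molecules unchanged, translation carries over and rotation nearly so; beside the entropy term stands +0.2 kcal/mol of zero-point energy and thermal enthalpy. Whatever the class, over 14,077 computed steps in which one molecule becomes another, the largest with 26 non-hydrogen atoms, around a median of 0.0 kcal/mol, four in five of the corrections lie from -1.7 kcal/mol to +2.8 kcal/mol; where no class is known, nothing is added to the electronic reaction energy; keep a margin of 2.8 kcal/mol. Counting this class alone, 192 steps give a median correction of +0.4 kcal/mol, four in five between +0.1 kcal/mol and +0.5 kcal/mol; the step told here stands inside that range. With the class known, add 0.4 kcal/mol to a further step's electronic reaction energy to get the one in free energy, with a margin of 0.3 kcal/mol, that range's farthest reach from its median; a margin here is on the correction alone, not on the reaction energy's own accuracy. Worked on this step, the rule by the count of molecules keeps -19.1 kcal/mol; computed: -18.7 kcal/mol; 0.4 kcal/mol apart, inside the count's margin of 2.8 kcal/mol. With the class's median, -19.1 kcal/mol plus 0.4 kcal/mol, the estimate for this step, -18.7 kcal/mol, meets the computed value to the tenth; on this step the class's rule is the closer of the two.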